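`C[N:1](O)[CH2:5][NH:4][C:7](N)=O`

Which of N1-C7, N4-C7 and C5-N1 have to be made, and which broken, in `C[N:1](O)[CH2:5][NH:4][C:7](N)=O>>[NH:4]=[CH2:5].C[N:1](O)[C:7](N)=O`? In this step, as in every member of its class, a carbon-nitrogen bond forms, two carbon-nitrogen bonds break and a carbon-nitrogen single bond becomes a double bond; the members are steps that start from one molecule, all from a public data set and recomputed here. Membership goes by the changing bonds and by which of them share an atom, not by what else the molecule bears; the largest member has 10 non-hydrogen atoms.

What is the starting molecule? It is a single neutral chain built on a urea. The carbonyl carbon C7 bears the oxygen, an amino group and N4. N4 carries one hydrogen and is bonded to the methylene carbon C5, and C5 links it to N1. N1 bears a methyl group and a hydroxyl group beside C5.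

Where do the bonds change? At C7, N1-C7 forms and N4-C7 breaks. At C5, C5-N1 breaks and C5-N4 rises to a double bond.

Which atoms make up the saddle point's ring? N1, C5, N4 and C7 are the reacting atoms, and at the saddle point they form a ring of four atoms.

What comes out? Two molecules separate. Methanimine carries the new C5-N4 double bond. The other product is a urea with the new N1-C7 bond, and N1 now bears the methyl group, the hydroxyl group and C7.

Both barriers are electronic energies in the gas phase, counted from the minimum at the reactant end of the path, on geometries from B3LYP-D3(BJ)/def2-SVP. This step's barrier is 63.0 kcal/mol at B3LYP/def2-SVP and 61.1 kcal/mol at B3LYP-D3(BJ)/def2-SVP: it moves by -1.9 kcal/mol. The class's own record, 162 steps computed alike: a median move of -0.7 kcal/mol, eight of ten from -1.6 kcal/mol to +0.2 kcal/mol: this step lies under the lower end of that span. The class's median move, -0.7 kcal/mol, is smaller than the allowance, so it is the allowance that counts; the barrier at B3LYP-D3(BJ)/def2-SVP of a next step computed alike is estimated by its barrier at B3LYP/def2-SVP with the class's median added, give or take 0.9 kcal/mol: it held in eight of ten or more of these steps. If nothing is added, this step's barrier at B3LYP/def2-SVP is 1.9 kcal/mol off the one at B3LYP-D3(BJ)/def2-SVP; once the median is added the distance is 1.2 kcal/mol (the sum: 62.3 kcal/mol): outside the allowance. This step is one of the 162 steps counted.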